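The ring of atoms in which the bonds change lies in this reaction: `N[O:5][CH2:4][C@H:9](N)[N:7](N)O>>N[O:5][C@H:9](N)[CH2:4][N:7](N)O`. At the saddle point, C4, O5, C9 and N7 are the four atoms of that ring. In this step, as in every member of its class, a carbon-nitrogen bond forms, a carbon-oxygen bond forms, a carbon-nitrogen bond breaks and a carbon-oxygen bond breaks; the members are steps that start from one molecule, all from two public data sets and recomputed here. Of a structure only the changing bonds, and which of them have an atom in common, decide on membership; 9 non-hydrogen atoms is the largest member's size.

What is the reactant? It is an open chain built on two neighbouring carbons, C4 and C9, with nitrogen or oxygen atoms on both. Nothing in it closes a ring.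

What sits at the reacting atoms? C4 is a methylene carbon, and its one heteroatom is O5. O5 bears an amino group as its second substituent. C9 is a stereocentre with one hydrogen, an amino group and N7. N7 bears an amino group and a hydroxy group. Of the three amino groups in the molecule, one stands on each of O5, C9 and N7.

Which bonds change? C4-O5 breaks, and C9-N7 breaks. C4-N7 forms, and C9-O5 forms.

What is new in the product? In `N[O:5][C@H:9](N)[CH2:4][N:7](N)O`, C9 bears O5 beside its hydrogen and amino group, and the methylene carbon C4 bears N7.

The two barriers are taken from the minimum at the reactant end of the path; one level serves throughout, B3LYP-D3(BJ)/def2-SVP in the gas phase, for geometries and harmonic frequencies too; in this class one molecule passes through the saddle point. Zero-point energy is what a molecule's vibrations keep at absolute zero; a barrier takes in its change from starting point to saddle point. This step's barrier is 75.9 kcal/mol in electronic energy and 71.8 kcal/mol with zero-point energy: a correction of -4.1 kcal/mol. 104 steps of the class are counted: their median correction is -4.0 kcal/mol, and four of five run from -4.6 kcal/mol to -2.8 kcal/mol; this step's correction lies inside that range. An estimate for a further step of the class: its electronic barrier with 4.0 kcal/mol taken off, give or take 1.2 kcal/mol; at least four counted steps in five bear that out. The rule's answer for this step is 71.9 kcal/mol, the calculated barrier 71.8 kcal/mol; they part by 0.1 kcal/mol: inside the margin.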